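`C[c:1]1[n:7][n:2][n:6](-c2cccc(C3OCCO3)c2)[n:3]1`

Start with what hangs on the ring: a methyl group sits on C1, and a benzene ring sits on N6, with a five-membered cyclic acetal attached at its meta position, as drawn here: `C[c:1]1[n:7][n:2][n:6](-c2cccc(C3OCCO3)c2)[n:3]1>>C[C:1]#[N+:3][N-:6]c1cccc(C2OCCO2)c1.[N:7]#[N:2]`. The step drawn here, read from left to right, is a loss of dinitrogen from a 2,5-disubstituted tetrazole to a nitrile imine.

The starting molecule is neutral as drawn, with no formal charges anywhere. Its five-membered ring holds one carbon and four nitrogens. Going round the ring, the order is C1, N7, N2, N6, N3, and then back to C1. So C1 has N7 on one side and N3 on the other, and N6 has N2 and N3 as its neighbours. N7, N2 and N3 carry no substituent at all. The acetal carbon is bonded to the benzene ring and to two oxygens, and those oxygens are linked by a two-carbon bridge. Neither the acetal nor the benzene ring has a bond on the list of changes, and both are drawn the same on the right-hand side.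

Two ring bonds break: C1-N7 and N6-N2. No bond forms between atoms that were apart in the tetrazole. The ring is cut into two pieces, and neither piece is a ring. One piece is N7 and N2, which leave as dinitrogen, drawn with a triple bond between them. The other is an open chain in which C1 keeps its methyl group and is drawn with a triple bond to N3. N3 now bears a positive charge, and N6 bears a negative charge and keeps the benzene ring.

Electronic energies in the gas phase, barriers from the reactant at its lowest located minimum; both levels on geometries from B3LYP-D3(BJ)/def2-SVP. This step's barrier is 39.2 kcal/mol at B3LYP/def2-SVP and 39.1 kcal/mol at B3LYP-D3(BJ)/def2-SVP: it moves by -0.1 kcal/mol. The class's own record, 125 steps computed alike: a median move of 0.0 kcal/mol, eight of ten from -0.5 kcal/mol to +0.2 kcal/mol: this step lies inside that span. The class's median move, 0.0 kcal/mol, is small: what counts on a next step of this class computed alike is the allowance: the barrier at B3LYP/def2-SVP with the median added came within 0.5 kcal/mol of the barrier at B3LYP-D3(BJ)/def2-SVP in eight of ten or more of these steps. Held against this step: the sum, 39.2 kcal/mol, lies 0.1 kcal/mol from the barrier at B3LYP-D3(BJ)/def2-SVP, 39.1 kcal/mol: inside the allowance.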